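Start at the reactant end of the path, before any bond has started to change: there is one neutral molecule, `O=C1O[C@]2(c3ccccc3)C=C[C@H]1C(CO)=C2`, and nothing beside it. With the reacting atoms labelled, the whole change reads `O=[C:1]1[C@H:9]2[CH:8]=[CH:7][C@@:2](c3ccccc3)([O:10]1)[CH:3]=[C:4]2CO>>O=[C:1]=[O:10].OC[c:4]1[cH:9][cH:8][cH:7][c:2](-c2ccccc2)[cH:3]1`. As drawn, from left to right, this step is a retro-Diels-Alder loss of carbon dioxide from the bicyclic adduct of a 2-pyrone and an alkyne.

I read the reactant as a synthetic chemist reads any drawing, atom by atom. It is a cage with two bridgehead carbons, C2 and C9, joined by three bridges of two atoms each. One bridge is the lactone: C1 carries the carbonyl oxygen and is bonded to C9 on one side and to O10 on the other, and O10 is bonded to C2. Another bridge is the double bond C8-C7, with C8 on C9 and C7 on C2. The remaining bridge is the double bond C4-C3, with C4 on C9 and C3 on C2. Any two bridges and the bridgeheads make a six-membered ring, and the cage holds three such rings.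

Now the groups on these atoms. C2 carries no hydrogen: its four neighbours are O10, C3, C7 and the phenyl group. C9 carries one hydrogen. C4 bears the hydroxymethyl group, and C3 carries a hydrogen and stands between C4 and C2. C7 and C8 carry one hydrogen each. C1 carries none.

Two bonds break, C9-C1 and C2-O10, and none forms between atoms that were apart. Those two breaks release C1 with its two oxygens, and O10-C1 rises to a double bond, giving carbon dioxide. The six carbons C9, C8, C7, C2, C3 and C4 stay joined in one ring and end as a benzene ring. The two double bonds of the reactant, C8-C7 and C4-C3, end as bonds of that ring, while C9-C8, C9-C4, C7-C2 and C2-C3 gain double-bond character. The phenyl group stays on C2 and the hydroxymethyl group on C4, with C3 between them, which places the two groups meta to each other in the product `OCc1cccc(-c2ccccc2)c1`.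

A bond's progress is the share made of its change in Wiberg bond order from end to end of the path; the energies, electronic, in the gas phase, at B3LYP-D3(BJ)/def2-SVP, count from the minimum at the reactant end of the path. The barrier comes to 10.1 kcal/mol, the reaction energy to -55.7 kcal/mol. The saddle point in numbers: C9-C1 1.65 Å (bond order 0.76) and C2-O10 1.90 Å (bond order 0.48). The 372 steps of its class, computed alike, have a median of 39% for how far the two breaking bonds have come at the saddle point, and eight of ten lie between 36% and 41%; here it is 31% on the mean: this step lies under the lower end of that span. Up to a reaction energy of -53.4 kcal/mol, their median, these steps make up the more downhill half, with saddle points at a median of 39%; the other half at 39%: within a point of each other: in this class the two halves do not part; this step is of the more downhill half. Three classes, computed alike and ordered by their median reaction energies, each with that median and, behind it, the median of how far the bonds have come at its saddle points: this step's own class, 372 steps: -53.4 kcal/mol, 39%; 72 steps of the kind a 1,3-dipolar cycloaddition of a nitrile oxide to a carbonyl group: -27.9 kcal/mol, 30%; 189 steps of the kind a loss of dihydrogen from a five-membered ring (a 1,4-elimination across the ring): +10.5 kcal/mol, 47%. Over the steps of this step's class the bond in C9-C1's place is the further along at the saddle point in 0 of every 100, the one in C2-O10's place in 83; in 17 the two are level or no call can be made; in this step C2-O10 is the further along. In this step's class the bonds have come within 3 points of the class's median in eight of ten or more of the steps: so much to allow for on a next step of the class. On the same geometries the more reliable ωB97M-V/def2-TZVP gives this step a barrier of 14.9 kcal/mol and a reaction energy of -48.2 kcal/mol. At ωB97M-V/def2-TZVP the median reaction energy for this step's class would be about -48 kcal/mol in place of -53.4 kcal/mol. At ωB97M-V/def2-TZVP the median reaction energy for the 1,3-dipolar cycloaddition of a nitrile oxide to a carbonyl group would be about -38 kcal/mol in place of -27.9 kcal/mol.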